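`C/[N:8]=[N+:3](\C)[N-:5]C(=O)C(F)(F)F.c1cc([C:4]#[CH:1])ccn1>>C[N:8]1[N:3](C)[N:5](C(=O)C(F)(F)F)[C:4](c2ccncc2)=[CH:1]1`

`C/[N:8]=[N+:3](\C)[N-:5]C(=O)C(F)(F)F.COC[C:4]#[CH:1]>>COC[C:4]1=[CH:1][N:8](C)[N:3](C)[N:5]1C(=O)C(F)(F)F`

Read from left to right, both reactions drawn here are of one class: each is a 1,3-dipolar cycloaddition of an azimine to an alkyne.

Both the 4-pyridyl member and the methoxymethyl member start from the same azimine, a chain of three nitrogens. N8 carries a methyl group and is double-bonded to N3. N3 carries the other methyl group and the formal plus charge. N5, at the far end of the chain, carries the formal minus charge and a trifluoroacetyl group. The partner is a terminal alkyne each time: C1 bears the hydrogen, C4 bears the substituent, and a triple bond joins them.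

Bond changes, same for both: the ends of the chain meet the ends of the alkyne. N8-C1 forms and N5-C4 forms, two new bonds in the same step. No bond is drawn as breaking. N8-N3 drops to a single bond, C1-C4 drops to a double bond, and the formal charges on N3 and N5 are gone. N3-N5 is drawn single on both sides.

The one group that changes is the substituent on C4, so it sits directly on an atom that gains a bond, the one to N5. In the 4-pyridyl member it is a pyridine ring, attached through the ring carbon para to the pyridine nitrogen. In the methoxymethyl member it is a methylene on C4, then the ether oxygen, then a methyl group.

Products: each is a five-membered ring of three adjacent nitrogens and two carbons, running N8, N3, N5, C4, C1, with the C1-C4 double bond inside the ring. The methyl groups stay on N8 and N3, the trifluoroacetyl group on N5, the hydrogen on C1, and the varied group on C4.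

The two barriers have the same kind of zero: the separated molecules; electronic energy and the gas phase apply to every barrier here; the geometries come from B3LYP-D3(BJ)/def2-SVP for both levels; a gap is called only where it is larger than 1.0 kcal/mol.

The 4-pyridyl member comes to a barrier of 5.8 kcal/mol at B3LYP-D3(BJ)/def2-SVP, the methoxymethyl member to one of 3.5 kcal/mol; the gap is 2.3 kcal/mol, and the lower barrier is the methoxymethyl member's.

At ωB97M-V/def2-TZVP the barrier is 12.8 kcal/mol for the 4-pyridyl member and 10.1 kcal/mol for the methoxymethyl member; the gap is 2.7 kcal/mol, and the lower barrier is the methoxymethyl member's.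

From B3LYP-D3(BJ)/def2-SVP to ωB97M-V/def2-TZVP the 4-pyridyl member's barrier moves by +7.0 kcal/mol and the methoxymethyl member's by +6.6 kcal/mol; with its sign, as the methoxymethyl member's barrier less the 4-pyridyl member's, the gap reads -2.3 kcal/mol and then -2.7 kcal/mol: a move of 0.4 kcal/mol.

With 354 pairs of 297 reactions of this class counted, the median size of a barrier's move is 6.0 kcal/mol, that of a gap's move 0.5 kcal/mol; 1.6 kcal/mol or less is the move of eight gaps in ten; where the gap is called at B3LYP-D3(BJ)/def2-SVP, in 213 pairs, the order holds at ωB97M-V/def2-TZVP in 187, turns in 1 and is too close to call in 25; the class's count takes in this pair too.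

If a further pair of this class is in question, the gap at ωB97M-V/def2-TZVP is estimated as the gap at B3LYP-D3(BJ)/def2-SVP, plus or minus 1.6 kcal/mol in eight cases of ten; against a gap's 0.5 kcal/mol, a barrier's own median move is 6.0 kcal/mol: twice as much or more; how true either level is lies outside these numbers.

This pair's own move of the gap, 0.4 kcal/mol, lies within the 1.6 kcal/mol that covers eight cases of ten; the methoxymethyl member has the lower barrier at B3LYP-D3(BJ)/def2-SVP and at ωB97M-V/def2-TZVP alike: the order holds.

How often such an estimate holds was counted on some computed cases of the class; for further cases it may hold less often.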